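How high is the barrier of this step, and how much does that number differ from one level of theory to another: `C[N+:3](=[CH2:7])[N-:6]C(=O)C(F)(F)F.CCC[CH:5]=[CH2:1]>>CCC[C@H:5]1[N:6](C(=O)C(F)(F)F)[N:3](C)[CH2:7][CH2:1]1`?

Start with the bonds. Two have to form, C7-C1 and N6-C5, and none breaks outright. C7-N3 drops to a single bond, and C1-C5 drops to a single bond.

Now read the two molecules. On the left, N3 carries the formal positive charge, a methyl group and the double bond to the methylene end C7. Its neighbour N6 carries the formal negative charge and the trifluoroacetyl group. The other molecule is an alkene: C1 is its methylene end, and C5 bears the propyl group. C7 is joined to C1 and N6 to C5, so a ring closes. C5, N6, N3, C7 and C1 make up the five-membered ring of the product.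

The step drawn here, read from left to right, is a 1,3-dipolar cycloaddition of an azomethine imine to an alkene.

The saddle point, which has the exo shape, and the minima on both sides were optimised at B3LYP-D3(BJ)/def2-SVP. Every other level here is a single point on those structures. Two questions are open. How high does this saddle point stand at each level? And how far does each barrier lie from the value at the level that produced the structures?

The setting, unless another is named: electronic energy, B3LYP-D3(BJ)/def2-SVP, the gas phase, with a barrier measured from the separated molecules. Let us take the levels one at a time, grouped by basis set, starting with the geometry's own. The optimised saddle point has a barrier of 2.5 kcal/mol in electronic energy above the separated molecules at B3LYP-D3(BJ)/def2-SVP in the gas phase.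

Among the single points, the step has a barrier of 1.9 kcal/mol in electronic energy above the separated molecules at PBE0-D3(BJ)/def2-SVP//B3LYP-D3(BJ)/def2-SVP in the gas phase and a barrier of 5.4 kcal/mol in electronic energy above the complex of the two partners at PBE0-D3(BJ)/def2-SVP//B3LYP-D3(BJ)/def2-SVP in the gas phase. One caution: in a basis of this size each partner borrows the other's basis functions once the two are close, which lowers the complex and the transition state by a few kcal/mol against the separated molecules (basis-set superposition).

Two levels remain, and they share one basis set. Here the step has a barrier of 10.5 kcal/mol in electronic energy above the separated molecules at M06-2X/def2-TZVP//B3LYP-D3(BJ)/def2-SVP in the gas phase. The remaining level brings a barrier of 9.7 kcal/mol in electronic energy above the separated molecules at ωB97M-V/def2-TZVP//B3LYP-D3(BJ)/def2-SVP in the gas phase.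

What about the whole step, from one side of the arrow to the other? Again the geometry's own level comes at the start, with a reaction energy of -47.7 kcal/mol in electronic energy between the separate, relaxed molecules of the two sides at B3LYP-D3(BJ)/def2-SVP in the gas phase. Next comes a reaction energy of -56.6 kcal/mol in electronic energy between the separate, relaxed molecules of the two sides at PBE0-D3(BJ)/def2-SVP//B3LYP-D3(BJ)/def2-SVP in the gas phase. The two remaining levels give a reaction energy of -46.5 kcal/mol in electronic energy between the separate, relaxed molecules of the two sides at M06-2X/def2-TZVP//B3LYP-D3(BJ)/def2-SVP in the gas phase and a reaction energy of -49.0 kcal/mol in electronic energy between the separate, relaxed molecules of the two sides at ωB97M-V/def2-TZVP//B3LYP-D3(BJ)/def2-SVP in the gas phase.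

That leaves your second question, the distance of each barrier from the geometry's own level, taken in the same order. Set against B3LYP-D3(BJ)/def2-SVP, PBE0-D3(BJ)/def2-SVP//B3LYP-D3(BJ)/def2-SVP moves the barrier, counted from the separated molecules, by 0.6 kcal/mol: the two values count as about the same; both barriers are in electronic energy in the gas phase. Next, set against B3LYP-D3(BJ)/def2-SVP, M06-2X/def2-TZVP//B3LYP-D3(BJ)/def2-SVP raises the barrier, counted from the separated molecules, by 8.0 kcal/mol; both barriers are in electronic energy in the gas phase. Then, set against B3LYP-D3(BJ)/def2-SVP, ωB97M-V/def2-TZVP//B3LYP-D3(BJ)/def2-SVP raises the barrier, counted from the separated molecules, by 7.2 kcal/mol; both barriers are in electronic energy in the gas phase.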